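Two bonds have to be made in `CC/[CH:5]=[N+:1](/C)[CH2-:6].C[C:3]#[C:8]C=O>>CC[C@@H:5]1[N:1](C)[CH2:6][C:8](C=O)=[C:3]1C`: C5-C3 and C6-C8 form as new carbon-carbon single bonds, while C5-N1 drops to a single bond and C3-C8 drops to a double bond. One reactant is a neutral molecule built on the three-atom chain C5, N1, C6, and it carries formal charges of opposite sign. The positive charge stands on N1, which also bears a methyl group and is joined to C5 by a double bond. The negative charge stands on C6, a methylene end joined to N1 by a single bond. C5 bears one hydrogen and an ethyl group. The other reactant is a small aldehyde whose chain holds a carbon-carbon triple bond between C3 and C8. A methyl group sits on C3, and the aldehyde group sits directly on C8. The product is a neutral ring of five atoms that contains N1, with no formal charge left on any atom. In it, C5 is a stereocentre bearing hydrogen, the ethyl group, N1 and C3.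

A card (a summary in numbers, counted over reactions of one class) of this reaction's class rests on 33 reactions that we have computed ourselves; each is, as drawn, a 1,3-dipolar cycloaddition of an azomethine ylide to an alkyne; without exception they pair an azomethine ylide with ethyne or a disubstituted alkyne; for each the path counted is the one that takes the dipole in the form with the group on its substituted carbon end trans to its N-methyl group. Electronic energies throughout, at ωB97M-V/def2-TZVP//B3LYP-D3(BJ)/def2-SVP in the gas phase; barriers are measured from the separated molecules. The card's barriers: median 1.2 kcal/mol; eight in ten from -4.0 kcal/mol to 3.3 kcal/mol. With each member left out in turn, the median of the others misses its barrier by 2.0 kcal/mol on the mean and comes within two kcal/mol for 58% of them. Made without this reaction, the estimate is 1.2 kcal/mol. This reaction's own calculation finds a barrier of -4.4 kcal/mol. The minus sign means that the saddle point lies below the separated molecules, which first bind to a complex. This reaction's barrier falls under the lower end of the span of eight of ten of the card's barriers. By 5.6 kcal/mol the estimate is too high: a miss larger than the card's mean error, 2.0 kcal/mol. The two forming bonds go by length on the card: the shorter of each reaction with the shorter ones, the longer with the longer; at the saddle point, the shorter forming bond (C5-C3 here): between 2.28 Å and 2.46 Å in eight of ten of the card's reactions, 2.37 Å by the card's estimate, 2.32 Å in the calculation; the longer forming bond (C6-C8 here): between 2.49 Å and 2.73 Å in eight of ten of the card's reactions, 2.56 Å by the card's estimate, 2.76 Å in the calculation.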